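How high is the barrier of this step, and from where is it counted?

Take the step as drawn: `COC(=O)[C:4]([CH2:8][CH2:7][C:6](F)=[CH2:3])=[CH2:5]>>COC(=O)[C:4](=[CH2:8])[CH2:5][CH2:3][C:6](F)=[CH2:7]`. The ester group sits on C4, which carries a double bond to C5 and a single bond to C8. The fluorine sits on C6, which carries a double bond to C3 and a single bond to C7. The single bond C7-C8 joins the two halves. Across the step C7-C8 breaks and C3-C5 forms, C3-C6 and C4-C5 drop to a single bond, and C6-C7 and C8-C4 gain double-bond character. At the saddle point these reacting atoms form a ring of six atoms in a boat shape.

The step drawn here, read from left to right, is a Cope rearrangement.

The molecules on the two sides of this step are the same, though atoms have changed places: the step is degenerate.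

Let us first see what a blind forecast made of these structures. The forecaster reasoned that swapping the two methylene pairs would give back the same constitution. It expected a thermoneutral outcome on that account. For the barrier, the forecaster pictured the parent rearrangement through a chair-like arrangement as its starting point. It reasoned that the boat should cost extra because the two allyl halves would eclipse each other. The forecaster argued that the fluorine and the ester group on the internal carbons should stabilise the partial radical or allylic character there. It judged that the conjugating carbonyl should do this more effectively than fluorine. The forecaster concluded that the barrier should come from balancing this penalty against this assistance.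

Now to the energies: what follows is electronic energy at ωB97M-V/def2-TZVP on geometries from B3LYP-D3(BJ)/def2-SVP in the gas phase, with each barrier counted from the reactant at its lowest located minimum, wherever nothing else is named. For this saddle point the calculation finds a barrier of 41.3 kcal/mol in electronic energy above the reactant at its lowest located minimum at ωB97M-V/def2-TZVP//B3LYP-D3(BJ)/def2-SVP in the gas phase. The blind forecast of 39.0 kcal/mol for the barrier in electronic energy above the reactant at its lowest located minimum at ωB97M-V/def2-TZVP//B3LYP-D3(BJ)/def2-SVP in the gas phase turned out 2.3 kcal/mol too low.

The minimum at the reactant end of the path is a starting point of its own, and from there the count comes to a barrier of 41.3 kcal/mol in electronic energy above the minimum at the reactant end of the path at ωB97M-V/def2-TZVP//B3LYP-D3(BJ)/def2-SVP in the gas phase.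

The next thing to vary is the level of theory: the barrier in electronic energy above the reactant at its lowest located minimum in the gas phase, always with the saddle point and the minima on both sides as optimised at B3LYP-D3(BJ)/def2-SVP, comes to 35.8 kcal/mol at B3LYP-D3(BJ)/def2-SVP, 35.5 kcal/mol at B3LYP-D3(BJ)/def2-TZVP, 39.4 kcal/mol at M06-2X/6-311+G(d,p), 41.4 kcal/mol at ωB97X-D/def2-TZVP and 41.3 kcal/mol at ωB97M-V/def2-TZVP. Now take the shifts one at a time. In electronic energy in the gas phase, the change from B3LYP-D3(BJ)/def2-SVP to B3LYP-D3(BJ)/def2-TZVP//B3LYP-D3(BJ)/def2-SVP moves the barrier, counted from the reactant at its lowest located minimum, by 0.3 kcal/mol: the two values count as about the same. Next, in electronic energy in the gas phase, the change from B3LYP-D3(BJ)/def2-SVP to M06-2X/6-311+G(d,p)//B3LYP-D3(BJ)/def2-SVP raises the barrier, counted from the reactant at its lowest located minimum, by 3.6 kcal/mol. Then, in electronic energy in the gas phase, the change from B3LYP-D3(BJ)/def2-SVP to ωB97X-D/def2-TZVP//B3LYP-D3(BJ)/def2-SVP raises the barrier, counted from the reactant at its lowest located minimum, by 5.6 kcal/mol.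

Continuum solvent models come last. Going from the gas phase to a conductor-like polarizable continuum model of acetonitrile at B3LYP-D3(BJ)/def2-SVP, in electronic energy, lowers the barrier, counted from the reactant at its lowest located minimum, by 1.6 kcal/mol. With the second model of that solvent, going from the gas phase to the SMD (solvation model based on density) continuum model of acetonitrile at B3LYP-D3(BJ)/def2-SVP, in electronic energy, lowers the barrier, counted from the reactant at its lowest located minimum, by 1.8 kcal/mol. Turning to the other solvent, going from the gas phase to a conductor-like polarizable continuum model of toluene at B3LYP-D3(BJ)/def2-SVP, in electronic energy, moves the barrier, counted from the reactant at its lowest located minimum, by 0.8 kcal/mol: the two values count as about the same. Finally, going from the gas phase to the SMD (solvation model based on density) continuum model of toluene at B3LYP-D3(BJ)/def2-SVP, in electronic energy, moves the barrier, counted from the reactant at its lowest located minimum, by 0.9 kcal/mol: the two values count as about the same.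

That leaves where the step leads. The step ends with a reaction energy of 0.0 kcal/mol in electronic energy between the reactant and the product, each at its lowest located minimum at ωB97M-V/def2-TZVP//B3LYP-D3(BJ)/def2-SVP in the gas phase. The blind forecast of 0.0 kcal/mol for the reaction energy in electronic energy between the reactant and the product, each at its lowest located minimum at ωB97M-V/def2-TZVP//B3LYP-D3(BJ)/def2-SVP in the gas phase turned out exactly right, which counts as a hit. The path itself shows a reaction energy of 0.8 kcal/mol in electronic energy between the minima at the two ends of the path at ωB97M-V/def2-TZVP//B3LYP-D3(BJ)/def2-SVP in the gas phase. The same pair of minima has a reaction energy of 0.7 kcal/mol in electronic energy between the minima at the two ends of the path at B3LYP-D3(BJ)/def2-SVP in the gas phase.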